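Let me start with what sits where. In `[CH2:2]=[N+:9]([O-:4])CC` the ethyl group stands on N9, the nitrogen of a nitrone. N9 carries a positive formal charge, a double bond to the methylene carbon C2 and a single bond to O4, and O4 carries the negative formal charge. The second molecule is `[CH:3]1=[CH:5]C1`, a ring of three carbons with one double bond, between C5 and C3. Each of those two carbons bears one hydrogen, and the third ring carbon is a methylene.

I write the whole step down: `CC[N+:9](=[CH2:2])[O-:4].C1[CH:5]=[CH:3]1>>CC[N:9]1[CH2:2][C@@H:5]2C[C@@H:3]2[O:4]1`. Two bonds form: C2-C5 and O4-C3. C2-N9 drops to a single bond, and C5-C3 drops to a single bond. The ring of three carbons stays in the product, `CCN1C[C@@H]2C[C@@H]2O1`. In every member the reacting atoms at the transition state form a ring of five atoms.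

All of that is shared. C2 bears only hydrogens in every member, O4 bears nothing further, and the second molecule never changes. One place varies: the group on N9. The other members are `C=CC[N+:9](=[CH2:2])[O-:4]` with allyl, `[CH2:2]=[N+:9]([O-:4])c1ccccc1` with phenyl, `[CH2:2]=[N+:9]([O-:4])C1CC1` with cyclopropyl and `[CH2:2]=[N+:9]([O-:4])CC(=O)OC` with (methoxycarbonyl)methyl. I locate the change now. It sits on the middle atom of the chain from C2 through N9 to O4, and that atom takes up no new bond. The atom of the group that touches N9 lies two bonds from C2 and two bonds from O4.

I sort the groups by that atom. Ethyl, allyl and (methoxycarbonyl)methyl reach N9 through a methylene carbon. Beyond that carbon stands a methyl end in ethyl, a carbon-carbon double bond in allyl and an ester group in (methoxycarbonyl)methyl. Phenyl and cyclopropyl reach N9 through a ring carbon, with a ring of six in phenyl and a ring of three in cyclopropyl.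

My questions are plain. How high is the barrier for each member? Which other quantity changes from member to member along with it? I will take one quantity at a time.

I need an energy scale now. What follows is electronic energy at ωB97M-V/def2-TZVP on geometries from B3LYP-D3(BJ)/def2-SVP in the gas phase wherever nothing else is named, with each barrier counted from the separated molecules. I start with the barriers. In the calculation, the lowest barriers in electronic energy above the separated molecules at ωB97M-V/def2-TZVP//B3LYP-D3(BJ)/def2-SVP in the gas phase in the series are about the same: 2.5 kcal/mol for the phenyl member and 3.4 kcal/mol for the (methoxycarbonyl)methyl member. Higher than those two is a 5.6 kcal/mol barrier in electronic energy above the separated molecules at ωB97M-V/def2-TZVP//B3LYP-D3(BJ)/def2-SVP in the gas phase for the cyclopropyl member. The remaining pair I take side by side: the barrier in electronic energy above the separated molecules at ωB97M-V/def2-TZVP//B3LYP-D3(BJ)/def2-SVP in the gas phase for the ethyl member, 5.9 kcal/mol, is higher than that for the allyl member, 4.6 kcal/mol. Across the members I note a range of 3.4 kcal/mol between the lowest and the highest value of the barrier in electronic energy above the separated molecules at ωB97M-V/def2-TZVP//B3LYP-D3(BJ)/def2-SVP in the gas phase in the series.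

The first quantity to lay beside these is the energy of the whole step, from the separate molecules to the product. In rising order of the reaction energy in electronic energy between the separate, relaxed molecules of the two sides at ωB97M-V/def2-TZVP//B3LYP-D3(BJ)/def2-SVP in the gas phase: the phenyl member, -63.1 kcal/mol; the (methoxycarbonyl)methyl member, -61.6 kcal/mol; the allyl member, -59.8 kcal/mol, and the cyclopropyl member, -59.2 kcal/mol, and the ethyl member, -58.9 kcal/mol, about the same. Does the reaction energy go along with the barrier here? Among the five members, in every pair that differs in both, the lower barrier in electronic energy above the separated molecules at ωB97M-V/def2-TZVP//B3LYP-D3(BJ)/def2-SVP in the gas phase goes with the lower reaction energy between the separate, relaxed molecules of the two sides; in one further pair the barrier differs though the reaction energy does not.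

Now I turn to the transition state itself, and I fix my measures. By bond order is meant the Wiberg bond order in the IAO basis, by charge the IAO charge, at B3LYP-D3(BJ)/def2-SVP. How far have the two new bonds come? The transition state is early in all five members. I keep my two groups apart for the details. For the three groups joined through a methylene carbon, the two forming bonds have made 25% of their change in bond order on average at the transition state of the ethyl member; the two forming bonds have made 25% of their change in bond order on average at the transition state of the allyl member; the two forming bonds have made 24% of their change in bond order on average at the transition state of the (methoxycarbonyl)methyl member. For the two joined through a ring carbon, the two forming bonds have made 22% of their change in bond order on average at the transition state of the phenyl member, and the two forming bonds have made 26% of their change in bond order on average at the transition state of the cyclopropyl member.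

How evenly do the two new bonds change? C2-C5 and O4-C3 are about equally far along at the transition state of the ethyl member, and at the transition state of the phenyl member, C2-C5 and O4-C3 are about equally far along. C2-C5 and O4-C3 are about equally far along at the transition state of the allyl member, and at the transition state of the (methoxycarbonyl)methyl member, C2-C5 and O4-C3 are about equally far along. Synchronicity puts a number on the same question. The methylene-linked groups give a synchronicity of 0.95 at the transition state of the ethyl member, a synchronicity of 0.95 at the transition state of the allyl member and a synchronicity of 0.94 at the transition state of the (methoxycarbonyl)methyl member. The ring-linked groups give a synchronicity of 0.93 at the transition state of the phenyl member and a synchronicity of 0.91 at the transition state of the cyclopropyl member.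

One length is left to look at: C2-C5, one of the two new bonds. For the methylene-linked groups, the optimised structures have a C2-C5 distance of 2.32 Å at the transition state of the ethyl member, a C2-C5 distance of 2.32 Å at the transition state of the allyl member and a C2-C5 distance of 2.33 Å at the transition state of the (methoxycarbonyl)methyl member. For the ring-linked groups, they have a C2-C5 distance of 2.36 Å at the transition state of the phenyl member and a C2-C5 distance of 2.27 Å at the transition state of the cyclopropyl member. Does this distance go along with the barrier here? Among the five members, in every pair that differs in both, the lower barrier in electronic energy above the separated molecules at ωB97M-V/def2-TZVP//B3LYP-D3(BJ)/def2-SVP in the gas phase goes with the longer C2-C5 distance at the transition state; in three further pairs the barrier differs though that distance does not.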